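The reaction as drawn is `c12CCN([C@@H](c1cccc2)c1ccccc1)C[CH:5]=[CH2:2].[N+:1]([O-:8])#[C:3]C1CCCCC1>>[C:3]1(C2CCCCC2)[CH2:2][C@@H:5]([O:8][N:1]=1)CN1[C@H](c2ccccc2)c2ccccc2CC1`. The substrate carries a terminal alkene between C5 and C2, and C5 is joined through a methylene group to a ring nitrogen. That nitrogen sits in a six-membered ring fused to a benzene ring, and the ring carbon beside it bears a phenyl group. In the cyclohexyl nitrile oxide, C3 is bonded to the cyclohexyl ring and by a triple bond to N1, which bears a positive charge and is bonded to O8, which bears a negative charge. C2-C3 forms, C5-O8 forms, and C2-C5 drops to a single bond. C3 and N1 are joined by a double bond in the product, which holds a new five-membered ring with oxygen and nitrogen side by side. As drawn, the step is a cycloaddition of a nitrile oxide to a terminal alkene.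

The forecaster had the structures, the bonds that change, the method and what was asked, and no number. The forecaster reasoned that the aminomethyl group on the alkene would offer no strong conjugative activation. It judged that the cyclohexyl group on C3 would donate slightly and would stay out of conjugation. The forecaster concluded that the barrier should resemble that of a simple alkyl nitrile oxide adding to a simple terminal alkene. It reasoned that bending the linear dipole would cost energy and that early bond formation would repay this only in part. It thought that contact between the large substrate and the cyclohexyl group would add to the barrier and that some of this contact would survive at the saddle point. The forecaster expected both new bonds to form at one transition state. The forecaster expected C2-C3 to run ahead, with the largest orbital overlap there and no substituent on C2. It reasoned that C5-O8 would form behind it, with C5 substituted and the oxygen end bonding later.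

Both energies and geometries were obtained with OrbMol v2, which is a neural network potential. The potential approximates ωB97M-V with def2-TZVPD. A small network trained on related steps at the potential's target DFT level corrected both geometries and energies. The scale is gas-phase electronic energy, from the complex of the two partners. The calculation arrives at an activation barrier of 22.2 kcal/mol. The blind forecast of 14.0 kcal/mol for the barrier lies 8.2 kcal/mol under the calculated value. The step as a whole comes with a -38.1 kcal/mol reaction energy, between the minima at either end. The start is one located arrangement of the partners, in one conformer, which need not be the lowest.

GFN2-xTB provided both the charges and the Wiberg bond orders. The saddle point shows a bond order of 0.26 for C2-C3 at the transition state and a bond order of 0.19 for C5-O8. Among the same atoms stand a bond order of 1.69 for C2-C5, a bond order of 2.11 for C3-N1 and a bond order of 1.36 for N1-O8. The substrate has given up electron density at the saddle point, and the cyclohexyl nitrile oxide has taken up electron density at the transition state.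

The ring bonds measure a C2-C3 distance of 1.51 Å at the path's product end and a C5-O8 distance of 1.44 Å at the product end. The saddle point has C2-C3 of length 2.17 Å. The guess of 2.22 Å for C2-C3 is 0.05 Å longer than the calculated value. The oxygen side of the saddle point shows C5-O8 of length 2.28 Å at the transition state. The guess of 2.45 Å for C5-O8 is 0.17 Å longer than the calculated value.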